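Question: in the step `C[C:5]#[N+:7][N-:4][C:1](c1ccncc1)=[O:9]>>C[c:5]1[n:7][n:4][c:1](-c2ccncc2)[o:9]1`, which bonds change between the labelled atoms, and what barrier belongs to it? As drawn, from left to right, this step is a ring closure of an N-acyl nitrile imine to a 1,3,4-oxadiazole. The bond to be made is C5-O9, and it is the one new connection between atoms in the step. No pair of bonded atoms comes apart: what gives way is bond order, in C5-N7 and in C1-O9, while N4-C1 gains double-bond character.

The reactant is a neutral open chain with two formal charges on neighbouring atoms. C5 bears a methyl group and is joined by a triple bond to N7, which carries the formal positive charge. N7 is bonded to N4, which carries the formal negative charge. N4 is joined by a single bond to the carbonyl carbon C1, and C1 holds O9 by a double bond. The third substituent on C1 is a pyridine ring, attached through the ring carbon opposite the ring nitrogen. This ring takes no part in the bond changes as drawn. O9 and C5 stand at the two ends of the chain C5, N7, N4, C1, O9, which has five atoms, so joining these ends closes a ring.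

The product is that five-membered ring, free of formal charges. O9 now bears C1 and C5 by single bonds, C5-N7 is a double bond in place of a triple, N4-C1 is double, C5 keeps the methyl group and C1 the pyridine ring.

Counted from the reactant at its lowest located minimum: electronic energies, gas phase, geometries from B3LYP-D3(BJ)/def2-SVP throughout. At M06-2X/def2-TZVP this step's barrier is 8.4 kcal/mol, at ωB97M-V/def2-TZVP 5.1 kcal/mol: a move by -3.3 kcal/mol. Over 97 steps of the class, computed alike, that change has a median of -3.2 kcal/mol; its middle eight tenths run from -3.4 kcal/mol to -3.1 kcal/mol: this step lies inside that span. Add the class's median to a barrier at M06-2X/def2-TZVP: in eight of ten or more of these steps the sum lay within 0.2 kcal/mol of the barrier at ωB97M-V/def2-TZVP; on a next step of the class allow for as much. On this step itself 8.4 kcal/mol with the median added gives 5.2 kcal/mol, 0.1 kcal/mol from the 5.1 kcal/mol at ωB97M-V/def2-TZVP: within that allowance; with nothing added the two barriers lie 3.3 kcal/mol apart; this step is one of the 97 steps counted.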